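`F[C@:8]1(CC2CC2)[N:7]=[N:6]1`

When I get a computed result on a small ring, I look at the drawing before any number. Start with what sits on C8 in the step as drawn: `F[C@:8]1(CC2CC2)[N:7]=[N:6]1>>F[C:8]CC1CC1.[N:7]#[N:6]`. The atom C8 carries a fluorine directly, and also a methylene group that leads on to a cyclopropyl group. Its two remaining bonds both go to nitrogen, to N7 and to N6, and those two nitrogens are joined to each other by a double bond and carry nothing else. The molecule on the left holds two rings, each of three atoms. The all-carbon ring stands one methylene away from the reacting atoms, and it is drawn the same on both sides of the arrow.

The step drawn here, read from left to right, is a loss of dinitrogen from a diazirine to a carbene.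

Now read the right-hand side of the arrow, which shows two separate species. C8-N7 and C8-N6 break, and nothing new forms. N7 and N6 leave as a molecule of their own, drawn with a triple bond in place of the double bond. C8 stays behind with the fluorine and the methylene, and it has two bonds left. C8 has no hydrogen on either side of the arrow, and the methylene keeps its two. Anyone planning to use this ring wants two answers from the calculation: how high the climb is, and where on the path the top stands.

To keep the numbers straight: unless something else is named, barriers are counted from the minimum at the reactant end of the path and given in electronic energy, in the gas phase, at B3LYP-D3(BJ)/def2-SVP. Likewise, charges are IAO charges and bond orders are Wiberg bond orders in the IAO basis.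

The bonds to watch are C8-N7 and C8-N6: at 2% of the stretch of the path in which the bonds change, the electronic energy at B3LYP-D3(BJ)/def2-SVP in the gas phase is 16.4 kcal/mol above the minimum at the reactant end of the path, with C8-N7 at 1.62 Å (bond order 0.87), C8-N6 at 1.49 Å (0.96).

Where does the transition state lie? The transition state is reached at 35% of the stretch of the path in which the bonds change.

How high does that put it? The calculation finds a barrier that comes to 36.6 kcal/mol above the minimum at the reactant end of the path, in electronic energy at B3LYP-D3(BJ)/def2-SVP in the gas phase. Beside it stands a barrier that comes to 37.5 kcal/mol above the minimum at the reactant end of the path, in electronic energy at ωB97M-V/def2-TZVP//B3LYP-D3(BJ)/def2-SVP in the gas phase.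

How far have the two breaking bonds moved at that point? At the transition state the two breaking bonds stand, on average, at 38% of their change in bond order; under 40% counts as early and over 60% as late, so it is early; the per cent of the stretch measures something else, the place on the way. The path runs in one stage.

Turn again to C8 and its links to N7 and N6: at 99% of the stretch of the path in which the bonds change, the electronic energy at B3LYP-D3(BJ)/def2-SVP in the gas phase is 18.6 kcal/mol above the minimum at the reactant end of the path, with C8-N7 at 2.68 Å (bond order 0.06), C8-N6 at 2.44 Å (0.08).

From the point at 99% of that stretch the energy has 6.1 kcal/mol yet to fall to the minimum at the product end of the path. For the whole step there is a 12.5 kcal/mol reaction energy between the minima at the two ends of the path, in electronic energy at B3LYP-D3(BJ)/def2-SVP in the gas phase.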